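In `Br[C:2]#[N+:1][O-:6].[CH2:4]=[S:3]>>Br[C:2]1=[N:1][O:6][CH2:4][S:3]1` two bonds have to be made, C2-S3 and O6-C4, while S3-C4 drops to a single bond and C2-N1 goes from triple to double as drawn. The atoms C2, N1, O6, C4 and S3 end up in one ring of five. Now the second reaction, `Br[C:2]#[N+:1][O-:6].CC[CH:4]=[S:3]>>CC[C@H:4]1[O:6][N:1]=[C:2](Br)[S:3]1`. The partner that carries bromine stays the same. On the other partner, an ethyl group stands on C4 where the first reaction has a hydrogen. Call them the hydrogen member and the ethyl member. C4 is an atom that gains a bond, O6-C4, and the change sits directly on it.

What has to be known? Does the group on C4 alter the barrier, and in which direction? Does it touch O6-C4, the bond on its own atom, or also C2-S3, which starts from the neighbouring S3? Any answer needs a stated footing: energies are given in electronic energy at ωB97M-V/def2-TZVP//B3LYP-D3(BJ)/def2-SVP in the gas phase, unless something else is named, and a barrier is counted from the separated molecules. How high is the barrier for each member? Going from the hydrogen member to the ethyl member raises the barrier in electronic energy above the separated molecules at ωB97M-V/def2-TZVP//B3LYP-D3(BJ)/def2-SVP in the gas phase by 1.2 kcal/mol, from 0.9 kcal/mol to 2.1 kcal/mol.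

A barrier alone leaves the transition states unseen, and those come next. Throughout, by bond order is meant the Wiberg bond order in the IAO basis, at B3LYP-D3(BJ)/def2-SVP. Where on the path do they lie? The transition state is early in both members. The ethyl group stands on C4. The bond to ask about next is O6-C4. How long is it in each member? O6-C4 at the transition state of the hydrogen member, 2.36 Å, is shorter than that bond at the transition state of the ethyl member, 2.43 Å. What of C2-S3, and of the way the two new bonds share the work? The two members are about the same in the C2-S3 distance, the mean share of their change in bond order that the two forming bonds have made and the synchronicity, all at the transition state. For the hydrogen member alone, has one of the two new bonds come further? At the transition state of the hydrogen member, C2-S3 and O6-C4 are about equally far along.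

Where does each step end? The reaction energy in electronic energy between the separate, relaxed molecules of the two sides at ωB97M-V/def2-TZVP//B3LYP-D3(BJ)/def2-SVP in the gas phase for the hydrogen member, -56.3 kcal/mol, and that for the ethyl member, -55.9 kcal/mol, are about the same. A careful reader also wants the barriers from the method that produced the geometries. The barrier in electronic energy above the separated molecules at B3LYP-D3(BJ)/def2-SVP in the gas phase for the hydrogen member, -2.6 kcal/mol, and that for the ethyl member, -2.0 kcal/mol, are about the same.

Does the barrier go along with the O6-C4 distance at the transition state?

In this pair the lower barrier in electronic energy above the separated molecules at ωB97M-V/def2-TZVP//B3LYP-D3(BJ)/def2-SVP in the gas phase goes with the shorter O6-C4 distance at the transition state.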